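`[Au+:3]<-1(<-[C:5](#[C:2]1C)c1c(cc(c(c1)N1C[C@@H](C)CCC1)C(c1ccc(Cl)cc1)=O)[NH2:1])<-[C:4]1N(C=CN1c1c(cccc1C)C)c1c(C)cccc1C`

We begin with the organic partner, an aniline whose nitrogen N1 sits on the ring carbon beside a propynyl group, with both alkyne carbons, C5 and C2, held side-on by gold, Au3. The same arene also carries a chlorobenzoyl ketone and a methylpiperidine. Here is the step on our board: `[Au+:3]<-1(<-[C:5](#[C:2]1C)c1c(cc(c(c1)N1C[C@@H](C)CCC1)C(c1ccc(Cl)cc1)=O)[NH2:1])<-[C:4]1N(C=CN1c1c(cccc1C)C)c1c(C)cccc1C>>[Au:3](<-[C:4]1N(C=CN1c1c(cccc1C)C)c1c(C)cccc1C)[C:5]1=[C:2]([NH2+:1]c2cc(C(c3ccc(cc3)Cl)=O)c(cc12)N1C[C@@H](C)CCC1)C`. The step is the closure of a five-membered ring by a neighbouring heteroatom on a gold-bound alkyne. At the start Au3 holds a dixylyl imidazolylidene carbene. The geometries and energies were taken from a neural network potential named OrbMol v2. In the drawing C2-N1 forms while Au3-C2 breaks. This is a single step of the cycle, from a complex taken as formed. The whole is a cation with one charge, taken without a counterion.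

The forecaster saw the drawing, the kind of step, the method and a note on the starting form, and no number. The forecaster read the carbene as a strong donor that pushed electron density onto gold and activated the alkyne only moderately, while its xylyl rings sat too far from N1 to add much cost. N1 looked like a good nucleophile, helped by the piperidine para to it, and the ketone meta to it barely weakened it. The forecaster mistakenly reasoned that the ketone polarised the alkyne toward attack at the carbon beside the arene (an acceptor para to the alkyne in fact favours attack at the far carbon, C2), though it noted that the methyl group helped C2 carry positive charge. The main penalty was judged to be geometric: the alkyne had to bend, and N1 had to pyramidalise and lose conjugation, which argued for a moderate barrier. The forecaster judged that the ammonium in the product kept its charge, which limited the driving force, yet it reasoned that a carbon-nitrogen sigma bond replacing a pi bond, along with a strong gold-vinyl bond, argued for moderate exothermicity. The saddle was placed early to middling, with gold slipped toward C5.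

OrbMol v2 imitates ωB97M-V/def2-TZVPD, and a small network trained at this level on like steps corrected its electronic energies. Now we turn to the energies. Values are gas-phase electronic energy, counted from the starting minimum. The path crosses an 11.7 kcal/mol barrier. The path began from a single initial conformer. The forecast of 12.0 kcal/mol for the barrier came out 0.3 kcal/mol too high. The second minimum sits 9.9 kcal/mol below the first, which leaves a barrier that comes to 21.6 kcal/mol for the way back. The guess for end minus start, -9.0 kcal/mol, lay 0.9 kcal/mol too high. The electronic energies hold no zero-point energy.

We follow the new ring bond first. C2-N1 is 2.31 Å in the transition state and 1.52 Å in the second minimum. For C2-N1 at the saddle point the guess came to 2.05 Å, 0.26 Å too short. Au3-C2 moves from 2.23 Å through 2.61 Å at the saddle point to 3.01 Å. For Au3-C2 at the saddle the guess stood at 2.65 Å, 0.04 Å too long. Next we track what gold keeps. Au3-C5 runs from 2.28 Å in the first minimum to 2.09 Å at the saddle point and to 2.04 Å in the second minimum. The angle Au3-C5-C2 goes from 72° through 100° in the transition structure to 125°. At the saddle point C5-C2 comes to 1.26 Å; it is 1.23 Å in the first minimum and 1.34 Å in the second minimum. Au3-C4 is 2.03 Å in the first minimum, 2.03 Å in the transition state and 2.04 Å in the second minimum. The angle C4-Au3-C5 passes from 178° in the transition structure to 176° in the second minimum.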